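`Br[C:9]([CH:8]=[CH2:6])=[CH2:1].COC[C:2](C)=[S:7]`

Bromine sits on C9 of the diene, directly beside the methylene end C1, and the other methylene end, C6, is bonded to C8, a carbon with hydrogen as its one substituent; the thiocarbonyl carbon C2 carries a methyl group and a methoxymethyl group. The step as drawn is `Br[C:9]([CH:8]=[CH2:6])=[CH2:1].COC[C:2](C)=[S:7]>>COC[C@@:2]1(C)[CH2:1][C:9](Br)=[CH:8][CH2:6][S:7]1`. The step drawn here, read from left to right, is a hetero-Diels-Alder reaction of a diene with a thiocarbonyl compound. The left side holds two separate open-chain molecules: a diene of four carbons with its double bonds C1-C9 and C8-C6, and a thiocarbonyl compound with its double bond C2-S7. The right side holds one molecule, a six-membered ring of five carbons and one sulfur, with C2 drawn as a stereocentre of one stated configuration. Two bonds are new on the product side. C1-C2 forms between the methylene end beside the bromine-bearing carbon and the thiocarbonyl carbon, and C6-S7 forms between the other methylene end and sulfur. No drawn connection between two atoms breaks; what is gone is double-bond character: C1-C9 drops to a single bond, C8-C6 drops to a single bond, and C2-S7 drops to a single bond. C9-C8 rises to a double bond, and the bromine of the product stands on that double bond. C2 has three neighbours on the left and four on the right. Both reaction energies are differences between the separate, relaxed molecules of the two sides, product side less reactant side; the level is B3LYP-D3(BJ)/def2-SVP in the gas phase, for geometries and harmonic frequencies too; in this class two molecules become one; the free energies refer to 298.15 K and to ideal gases at 1 atm each; by the entropy term is meant minus the temperature times the step's change of entropy: plus where entropy falls, minus where it rises. A correction of +19.1 kcal/mol leads from this step's reaction energy of -41.7 kcal/mol in electronic energy to -22.6 kcal/mol in free energy. One molecule is left where two moved and turned freely, their lost motion now vibration: the entropy term alone comes to +15.6 kcal/mol; beside the entropy term stands +3.5 kcal/mol of zero-point energy and thermal enthalpy. Leaving the class aside and counting all 30,148 computed steps in which two molecules become one, none larger than 28 non-hydrogen atoms, the corrections have their median at +18.1 kcal/mol; +16.0 kcal/mol to +19.8 kcal/mol holds four in five; without a class to go by, the rule by the count of molecules gives the estimate: the electronic reaction energy plus 18.1 kcal/mol, with a margin of 2.1 kcal/mol. That count is mostly of cycloadditions, though, and a whole class of any kind can lie outside its margin, often at about 15 kcal/mol. Counting this class alone, 160 steps give a median correction of +17.9 kcal/mol, four in five between +16.9 kcal/mol and +18.9 kcal/mol; the step told here stands over that range. For a further step of the class: add 17.9 kcal/mol to its electronic reaction energy to obtain the one in free energy; margin 1.0 kcal/mol, which is that range's greatest distance from the median and holds at least four in five of the counted corrections; such a margin covers the correction alone and says nothing of how accurate either reaction energy is. On this step the rule by the count of molecules gives -23.6 kcal/mol against -22.6 kcal/mol computed: 1.0 kcal/mol apart, inside the count's margin of 2.1 kcal/mol. The class's rule, worked likewise: -41.7 kcal/mol plus 17.9 kcal/mol gives -23.8 kcal/mol, and that lies 1.2 kcal/mol from the computed -22.6 kcal/mol, outside the class's margin of 1.0 kcal/mol; on this step the rule by the count of molecules is the closer of the two.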